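In `C[C:1]1=[CH:13][CH:10]=[C:4](C(=O)C(F)(F)F)[CH2:5][CH2:6]1` a six-membered ring holds two neighbouring methylene carbons: C5 stands next to C4, which bears the trifluoroacetyl group, and C6 stands next to C1, which bears the methyl group. In `N#C/[CH:3]=[CH:11]/C#N` each of the alkene carbons C3 and C11 carries a cyano group. The reaction as drawn is `C[C:1]1=[CH:13][CH:10]=[C:4](C(=O)C(F)(F)F)[CH2:5][CH2:6]1.N#C/[CH:3]=[CH:11]/C#N>>C[c:1]1[cH:13][cH:10][c:4](C(=O)C(F)(F)F)[cH:5][cH:6]1.N#C[CH2:3][CH2:11]C#N`. As drawn, from left to right, this step is a transfer of two hydrogens from a dihydroarene to an alkene, drawn as one step.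

H5 passes from C5 to C3, and H6 passes from C6 to C11. The bonds H5-C5 and C6-H6 break, while H5-C3 and H6-C11 form. C3-C11 drops to a single bond, and C5-C6 gains double-bond character as the ring becomes a benzene ring. The saddle point and the minima on both sides were optimised at B3LYP-D3(BJ)/def2-SVP; every other level here is a single point on those geometries. How high is the barrier at the level of the geometry? What do the other levels give, and how far does each stand from the geometry's own level?

The level is B3LYP-D3(BJ)/def2-SVP in the gas phase, the energies are given in electronic energy and a barrier is counted from the separated molecules, unless something else is named. The geometry's own level yields a 20.8 kcal/mol barrier at B3LYP-D3(BJ)/def2-SVP in the gas phase, in electronic energy, above the separated molecules. The single points begin with a 32.4 kcal/mol barrier at B3LYP/6-31G(d)//B3LYP-D3(BJ)/def2-SVP in the gas phase, in electronic energy, above the separated molecules. Next stands a 24.8 kcal/mol barrier at B3LYP-D3(BJ)/def2-TZVP//B3LYP-D3(BJ)/def2-SVP in the gas phase, in electronic energy, above the separated molecules. Another pair of single points opens with a 28.6 kcal/mol barrier at M06-2X/6-31G(d)//B3LYP-D3(BJ)/def2-SVP in the gas phase, in electronic energy, above the separated molecules, and its partner brings a 30.2 kcal/mol barrier at M06-2X/def2-TZVP//B3LYP-D3(BJ)/def2-SVP in the gas phase, in electronic energy, above the separated molecules. The series of barriers closes with a 30.9 kcal/mol barrier at ωB97M-V/def2-TZVP//B3LYP-D3(BJ)/def2-SVP in the gas phase, in electronic energy, above the separated molecules.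

Now the reaction energies. The geometry's own level assigns the step a reaction energy of -32.6 kcal/mol at B3LYP-D3(BJ)/def2-SVP in the gas phase, in electronic energy, between the separate, relaxed molecules of the two sides. The single points on those minima begin with a reaction energy of -32.6 kcal/mol at B3LYP/6-31G(d)//B3LYP-D3(BJ)/def2-SVP in the gas phase, in electronic energy, between the separate, relaxed molecules of the two sides. Next comes a reaction energy of -32.2 kcal/mol at B3LYP-D3(BJ)/def2-TZVP//B3LYP-D3(BJ)/def2-SVP in the gas phase, in electronic energy, between the separate, relaxed molecules of the two sides. The following pair opens with a reaction energy of -34.9 kcal/mol at M06-2X/6-31G(d)//B3LYP-D3(BJ)/def2-SVP in the gas phase, in electronic energy, between the separate, relaxed molecules of the two sides, and its partner brings a reaction energy of -34.6 kcal/mol at M06-2X/def2-TZVP//B3LYP-D3(BJ)/def2-SVP in the gas phase, in electronic energy, between the separate, relaxed molecules of the two sides. The series closes with a reaction energy of -34.5 kcal/mol at ωB97M-V/def2-TZVP//B3LYP-D3(BJ)/def2-SVP in the gas phase, in electronic energy, between the separate, relaxed molecules of the two sides.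

The barriers can now be set against the geometry's own level, in the same sequence of levels. Opening the series, in electronic energy in the gas phase, the change from B3LYP-D3(BJ)/def2-SVP to B3LYP/6-31G(d)//B3LYP-D3(BJ)/def2-SVP raises the barrier, counted from the separated molecules, by 11.6 kcal/mol. Next, in electronic energy in the gas phase, the change from B3LYP-D3(BJ)/def2-SVP to B3LYP-D3(BJ)/def2-TZVP//B3LYP-D3(BJ)/def2-SVP raises the barrier, counted from the separated molecules, by 4.0 kcal/mol. For the following pair, in electronic energy in the gas phase, the change from B3LYP-D3(BJ)/def2-SVP to M06-2X/6-31G(d)//B3LYP-D3(BJ)/def2-SVP raises the barrier, counted from the separated molecules, by 7.8 kcal/mol. Then, in electronic energy in the gas phase, the change from B3LYP-D3(BJ)/def2-SVP to M06-2X/def2-TZVP//B3LYP-D3(BJ)/def2-SVP raises the barrier, counted from the separated molecules, by 9.4 kcal/mol. Closing the series, in electronic energy in the gas phase, the change from B3LYP-D3(BJ)/def2-SVP to ωB97M-V/def2-TZVP//B3LYP-D3(BJ)/def2-SVP raises the barrier, counted from the separated molecules, by 10.1 kcal/mol.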